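`CC(C)[c:1]1nc[cH:2][n:9][n:8]1.c1coc([C:5]#[CH:4])c1`

Student: When this ring and this alkyne react, where does the transition state lie, and do the bonds change together or one after the other?

Tutor: Start with the bonds. Two have to form, C1-C4 and C2-C5, and two have to break, C1-N8 and N9-C2, in the step drawn as `CC(C)[c:1]1nc[cH:2][n:9][n:8]1.c1coc([C:5]#[CH:4])c1>>CC(C)[c:1]1nc[cH:2][c:5](-c2ccco2)[cH:4]1.[N:9]#[N:8]`.

Take the partners one at a time. The starting ring `CC(C)[c:1]1nc[cH:2][n:9][n:8]1` has six atoms, three of them nitrogen, and an isopropyl group on one carbon. That carbon is C1, which is bonded to N8; N8 is bonded to N9, and N9 to C2. Between C1 and C2 the ring runs one way through N8 and N9 and the other way through the remaining nitrogen and a carbon with its hydrogen. In the alkyne `[CH:4]#[C:5]c1ccco1`, C4 carries the hydrogen and C5 carries the furan ring. C1 has to join C4 and C2 has to join C5, and N8 and N9 leave the ring as `N#N`. The other product, `CC(C)c1cc(-c2ccco2)ccn1`, has a new ring of six atoms, with one nitrogen in it and the furan ring on it.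

The step drawn here, read from left to right, is a Diels-Alder reaction of a triazine or pyridazine with an alkyne in which dinitrogen leaves in the same kinetic step. From the saddle point the path followed at this level leads down to the aromatic ring and dinitrogen and passes the bicyclic adduct's geometry without stopping at a minimum.

Two conventions come before any number. Unless something else is named, an energy here is an electronic energy at B3LYP-D3(BJ)/def2-SVP in the gas phase and a barrier is counted from the complex of the two partners. By bond order is meant the Wiberg bond order in the IAO basis, by charge the IAO charge.

Where on the path does the transition state stand? 15% of the stretch of the path in which the bonds change lies before the transition state. The atoms to watch next are C1, C2, C4 and C5 on one side, and N8 and N9 on the other. Once 15% of the stretch of the path in which the bonds change lies behind, the electronic energy at B3LYP-D3(BJ)/def2-SVP in the gas phase has come to 26.6 kcal/mol above the complex of the two partners; C1-C4 measures 2.11 Å (bond order 0.37), C2-C5 measures 2.25 Å (0.30), C1-N8 measures 1.39 Å (1.19), N9-C2 measures 1.37 Å (1.28).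

How high is the barrier? The calculation gives a barrier that comes to 26.6 kcal/mol in electronic energy above the complex of the two partners at B3LYP-D3(BJ)/def2-SVP in the gas phase. Beside it stands a barrier that comes to 28.9 kcal/mol in electronic energy above the complex of the two partners at ωB97M-V/def2-TZVP//B3LYP-D3(BJ)/def2-SVP in the gas phase.

And how far have the bonds come by the transition state? At the transition state the four forming and breaking bonds stand, on average, at 20% of their change in bond order; under 40% counts as early and over 60% as late, so it is early; the per cent of the stretch measures something else, the place on the way. Which of the two new bonds has come further there? At the transition state, C1-C4 and C2-C5 are about equally far along.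

Do the bonds change together or one after the other? Along the path C1-C4 and C2-C5 change together, and along the path C1-N8 lags behind C2-C5. On the forming side, C1-C4 has made half of its change by 24% of the stretch of the path in which the bonds change, and C2-C5 has made half of its change by 27% of that stretch. On the breaking side, C1-N8 has made half of its change by 70% of that stretch, and N9-C2 has made half of its change by 71% of that stretch. The path runs in two stages through a single transition state, with no minimum between them.

Now read C1-C4, C2-C5, C1-N8 and N9-C2 once more. Once 100% of the stretch of the path in which the bonds change lies behind, the electronic energy at B3LYP-D3(BJ)/def2-SVP in the gas phase has come to 66.9 kcal/mol below the complex of the two partners; C1-C4 measures 1.42 Å (bond order 1.33), C2-C5 measures 1.41 Å (1.31), C1-N8 measures 2.33 Å (0.07), N9-C2 measures 2.39 Å (0.07). At 100% of that stretch the path is not yet at its end: the energy there lies 29.1 kcal/mol above the minimum at the product end of the path. The step as drawn has a reaction energy that comes to -96.0 kcal/mol in electronic energy between the minima at the two ends of the path at B3LYP-D3(BJ)/def2-SVP in the gas phase.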